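`CCC(=O)c1cccc[c:2]1[O:1]/[C:9](C)=[N:5]/C>>CCC(=O)c1cccc[c:2]1[N:5](C)[C:9](C)=[O:1]`

`COc1cccc[c:2]1[O:1]/[C:9](C)=[N:5]/C>>COc1cccc[c:2]1[N:5](C)[C:9](C)=[O:1]`

As drawn, from left to right, either reaction is a Chapman rearrangement.

What stays the same in both reactions is the reacting core. In the propanoyl member and the methoxy member alike, a benzene ring carries the oxygen atom O1 at C2, and O1 is joined to C9, the carbon of an imidate unit. C9 bears a methyl group and stands in a double bond to N5, and N5 bears a methyl group of its own. The ring passes from oxygen to nitrogen: the new bond C2-N5 forms and C2-O1 breaks. As drawn, O1-C9 rises to a double bond and C9-N5 drops to a single bond.

The two members differ in one group, which sits on the ring carbon next to C2. That ring carbon takes no part in the bond changes as drawn, and the group stands one atom away from C2. In the propanoyl member it is a propanoyl group, attached through its carbonyl carbon; in the methoxy member it is a methoxy group, attached through its oxygen atom. Each product is a tertiary amide: N5 carries its methyl group, the ring through C2, and an acetyl group whose carbonyl consists of C9 and O1. The propanoyl or methoxy group keeps its place on the ring.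

The level and the medium stay the same throughout: B3LYP-D3(BJ)/def2-SVP, in the gas phase; gaps of 1.0 kcal/mol or less are left uncalled; no structure is optimised anew for the other kind of energy: geometries and harmonic frequencies are those of B3LYP-D3(BJ)/def2-SVP; either member's barrier starts from the reactant at its lowest located minimum; a zero-point-corrected energy holds the electronic energy and the zero-point energy of the harmonic vibrations.

For the propanoyl member the barrier in electronic energy is 33.7 kcal/mol, for the methoxy member it is 41.6 kcal/mol; the gap is 7.9 kcal/mol, and the lower barrier is the propanoyl member's.

The barriers in the zero-point-corrected energy are 33.0 kcal/mol for the propanoyl member and 40.0 kcal/mol for the methoxy member: the two lie 7.0 kcal/mol apart, and the propanoyl member has the lower barrier.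

Between electronic energy and the zero-point-corrected energy the two barriers move by -0.7 kcal/mol (the propanoyl member) and -1.6 kcal/mol (the methoxy member); the gap between the two, counted as the methoxy member's barrier less the propanoyl member's, changes from +7.9 kcal/mol to +7.0 kcal/mol, by 0.9 kcal/mol.

For the 178 pairs counted in this class, which 132 reactions make up, a single barrier moves by a median of 1.6 kcal/mol, the gap of a pair by a median of 0.2 kcal/mol, signs left aside; eight of ten gaps stay within 0.3 kcal/mol; the order that is called in electronic energy, in 99 pairs, stands in the zero-point-corrected energy in 86, is turned round in none and is too close to call in 13; this pair is among those counted.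

As for a further pair of this class, the gap in electronic energy stands for the gap in the zero-point-corrected energy, give or take 0.3 kcal/mol in eight cases of ten; against a gap's 0.2 kcal/mol, a barrier's own median move is 1.6 kcal/mol: twice as much or more; these numbers leave aside how near the harmonic treatment comes to the truth.

This pair's gap moves by 0.9 kcal/mol, beyond the allowance of 0.3 kcal/mol; the propanoyl member has the lower barrier in electronic energy and in the zero-point-corrected energy alike: the order holds.

How often such an estimate holds was counted on some computed cases of the class; for further cases it may hold less often.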